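`COC(=O)[C:6]1=[C:9](F)[C@H:3]2O[C@@H:1]1[CH:8]=[CH:7]2`

C3-C7 and C1-C8 are the two bonds that break in the step `COC(=O)[C:6]1=[C:9](F)[C@H:3]2O[C@@H:1]1[CH:8]=[CH:7]2>>COC(=O)[c:6]1[c:9](F)[cH:3]o[cH:1]1.[CH:7]#[CH:8]`. As drawn, from left to right, this step is a retro-Diels-Alder loss of an alkyne from a 7-oxanorbornadiene to a furan. The reactant `COC(=O)[C:6]1=[C:9](F)[C@@H:3]2[CH:7]=[CH:8][C@H:1]1O2` is bicyclic, and its two bridgehead carbons, C1 and C3, each carry one hydrogen and are joined through the ring oxygen. One two-carbon bridge between them consists of C6, bonded to C1 and bearing the methyl ester group, and C9, bonded to C3 and bearing fluorine; C6 and C9 are joined by a double bond. The other two-carbon bridge consists of C8, bonded to C1, and C7, bonded to C3; each of these two atoms carries one hydrogen, and a double bond joins them. On the product side stand two molecules. The furan `COC(=O)[c:6]1[cH:1]o[cH:3][c:9]1F` has a five-membered ring made up of the oxygen, C1, C6, C9 and C3. The acetylene `[CH:7]#[CH:8]` consists of C7 and C8. Between atoms that were unbonded in the reactant, the product side has no new bond. In a drawing of the furan with localised double bonds, C3-C9 rises to a double bond, C6-C1 rises to a double bond and C9-C6 drops to a single bond, while C8-C7 rises to a triple bond in the acetylene. All energies are electronic energies in the gas phase; reaction energies are differences between the separate, relaxed molecules of the two sides; the geometries come from B3LYP-D3(BJ)/def2-SVP and stay the same at both levels. This step's reaction energy is 16.3 kcal/mol at M06-2X/def2-TZVP and 20.3 kcal/mol at ωB97M-V/def2-TZVP: a shift of +4.0 kcal/mol. For this class (242 counted steps), the median shift is +4.5 kcal/mol, with eight of ten between +3.7 kcal/mol and +5.5 kcal/mol; this step is among those counted and lies inside that span. With a further step of this class in hand, the estimate of the reaction energy at ωB97M-V/def2-TZVP is the value at M06-2X/def2-TZVP plus 4.5 kcal/mol; 1.0 kcal/mol is the margin (how far that span reaches from its median); what the margin covers is the shift's spread among the counted steps, not the error of either level. Applied to this step, the rule turns 16.3 kcal/mol into 20.8 kcal/mol (plus 4.5 kcal/mol); the value computed at ωB97M-V/def2-TZVP is 20.3 kcal/mol; the two values lie 0.5 kcal/mol apart, inside the margin.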